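`C[Si:8](C)(C)[C:3](c1cc(F)cc(F)c1)=[O:7]`

As drawn, the carbonyl carbon C3 carries a trimethylsilyl group through Si8 and an aromatic ring with two fluorine atoms, and it is double-bonded to O7: `C[Si:8](C)(C)[C:3](c1cc(F)cc(F)c1)=[O:7]>>C[Si:8](C)(C)[O:7][C:3]c1cc(F)cc(F)c1`. The reactant is an aryl ketone with silicon in the place of the second carbon group on the carbonyl carbon. C3 has three neighbours: Si8, O7 and one carbon of the ring. Si8 has four carbon neighbours, namely three methyl carbons and C3. O7 is a terminal atom, with C3 as its sole neighbour. On the six-membered ring, each fluorine stands meta to the ring carbon bonded to C3, and a single ring carbon bearing hydrogen lies between the two fluorine-bearing carbons. The two ortho positions and the para position carry hydrogen. No formal charge is drawn on any atom of the reactant. In this one step, Si8-O7 forms, Si8-C3 breaks and C3-O7 drops to a single bond. The product is a carbene: O7 now bears Si8 as well as C3, and C3 has two neighbours, O7 and the aromatic ring, with no hydrogen on it.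

For this reaction's class there is a card (the numbers of one class's reactions, counted together), made from 48 reactions that we computed ourselves; as drawn, each is a 1,2-shift of silicon from carbon to oxygen in an acylsilane; all of them start from an acylsilane with three hydrogens or three methyl groups on silicon, or an acetylsilane with two hydrogens and a carbon group on silicon. At ωB97M-V/def2-TZVP//B3LYP-D3(BJ)/def2-SVP in the gas phase, all energies are electronic; a barrier counts from the minimum at the reactant end of the path. The card's median barrier is 29.3 kcal/mol, and eight of ten of its barriers lie between 27.7 kcal/mol and 30.5 kcal/mol. For a member left out, the estimate by the others' median lies 0.9 kcal/mol from its calculated barrier on the mean; it comes within two kcal/mol for 85% of the members. For this reaction the estimate, the median of the other members, is 29.3 kcal/mol. The barrier that the calculation finds for this reaction is 29.3 kcal/mol. Held against the range that eight in ten of the card's barriers fill, this barrier lies inside it. Estimate and calculation agree to the tenth, where the card's mean error is 0.9 kcal/mol. At the saddle point, for Si8-O7 eight of ten of the card's reactions have 1.81 Å to 1.89 Å, the card estimates 1.84 Å, and the calculation gives 1.89 Å; for Si8-C3 eight of ten of the card's reactions have 2.04 Å to 2.09 Å, the card estimates 2.06 Å, and the calculation gives 2.05 Å.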